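Question: for the hydrogen shift `C#Cc1[cH:9][cH:3][n:4][nH:5]1>>C#CC1=[C+:9][CH2:3][N-:4][NH:5]1`, how high is the barrier at each level applied to it, and how much does the number move from one level to another?

Answer. The reactant `C#Cc1[cH:9][cH:3][n:4][nH:5]1` is a ring of five atoms with two adjacent nitrogen atoms, N4 and N5. N5 carries a hydrogen and is joined to the ring carbon that bears the ethynyl group. C9 sits next to that carbon and holds H9. C3 lies between C9 and N4 and holds one hydrogen of its own. In the product `C#CC1=[C+:9][CH2:3][N-:4][NH:5]1` the former H9 stands on C3, which is now a methylene carbon, C9 is drawn with a positive formal charge and N4 with a negative one. The C9-H9 bond breaks and the C3-H9 bond forms. C9 and C3 are neighbours, so at the saddle point the reacting atoms H9, C9 and C3 make a ring of three atoms. The ethynyl group and the hydrogen on N5 stay where they are.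

What does it cost to move H9 across? What do the other levels give for the same climb? A convention comes in here: barriers are counted from the minimum at the reactant end of the path; unless something else is named they are given in electronic energy, in the gas phase, at B3LYP-D3(BJ)/def2-SVP. For the set of levels, with the saddle point and the minima on both sides kept as optimised at B3LYP-D3(BJ)/def2-SVP, the barrier in electronic energy above the minimum at the reactant end of the path in the gas phase comes to 88.4 kcal/mol at B3LYP-D3(BJ)/def2-SVP, 88.4 kcal/mol at B3LYP/def2-SVP, 87.8 kcal/mol at M06-2X/def2-TZVP and 86.0 kcal/mol at ωB97M-V/def2-TZVP.

How does the energy of the product end stand against the reactant end? At the geometry's own level the calculation gives a reaction energy in electronic energy between the minima at the two ends of the path at B3LYP-D3(BJ)/def2-SVP in the gas phase that comes to 83.8 kcal/mol. The next level gives a reaction energy in electronic energy between the minima at the two ends of the path at M06-2X/def2-TZVP//B3LYP-D3(BJ)/def2-SVP in the gas phase that comes to 84.0 kcal/mol. The calculation then gives a reaction energy in electronic energy between the minima at the two ends of the path at ωB97M-V/def2-TZVP//B3LYP-D3(BJ)/def2-SVP in the gas phase that comes to 81.7 kcal/mol.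

Now the shifts of the barrier, in the same order of levels. For the dispersion term, at B3LYP-D3(BJ)/def2-SVP, in electronic energy, the D3(BJ) dispersion term moves the barrier, counted from the minimum at the reactant end of the path, by 0.0 kcal/mol, which counts as about the same. Next, going from B3LYP-D3(BJ)/def2-SVP to M06-2X/def2-TZVP//B3LYP-D3(BJ)/def2-SVP, in electronic energy in the gas phase, moves the barrier, counted from the minimum at the reactant end of the path, by 0.6 kcal/mol, which counts as about the same. Finally, going from B3LYP-D3(BJ)/def2-SVP to ωB97M-V/def2-TZVP//B3LYP-D3(BJ)/def2-SVP, in electronic energy in the gas phase, lowers the barrier, counted from the minimum at the reactant end of the path, by 2.4 kcal/mol.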